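`[H]/N=C(N)\[C:7](O)=[CH:8]/[C:1](=[O:9])[OH:6]`

The forecaster's first thought was that this step should be an oxygen shift across three carbons. The hydroxyl oxygen O6 leaves the carboxyl carbon C1 and lands on the enol carbon C7, with C8 sitting in between.

Structures for my own reference: the reactant is `[H]/N=C(N)\[C:7](O)=[CH:8]/[C:1](=[O:9])[OH:6]` and the product is `[H]/N=C(/N)[C:7](O)([OH:6])[CH:8]=[C:1]=[O:9]`. Reading the drawings: C1-O6 breaks and C7-O6 forms. C7-C8 drops to a single bond and C1-C8 rises to a double bond. C1 ends up as the middle carbon of a ketene, and C7 ends up carrying two hydroxyl groups next to the amidine carbon. The reacting atoms C1, C8, C7 and O6 make a ring of four atoms at the transition state.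

Now the forecast. The forecaster reasoned that a four-centre passage of oxygen over C8 should be costly. It reasoned that an oxygen lone pair could ease the shift, but it expected the migration to stay expensive. The forecaster argued that the product would give up the conjugation of the reactant and should therefore lie above it. It thought that nitrogen donation from the amidine group might make C7 a poorer landing site for O6, which should add to the cost, but that premise is mistaken: the amidine is attached through its carbon, so its amino lone pair delocalises within the group and not onto C7. From all this the forecaster concluded that the barrier should be high. On geometry, the forecaster inferred that the saddle point should be late, since it pictured the product as lying high. It expected O6 to sit between its two carbons but nearer to C7, so that the new bond would be the more advanced of the two and the old one the more stretched.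

Next, what the calculation gives, geometry first. The saddle point has C7-O6 at 1.91 Å and C1-O6 at 1.66 Å at the transition state, and it carries a single imaginary frequency of 431i cm-1. For how much bonding that means I need a convention: by bond order is meant the Wiberg bond order in the IAO basis, by charge the IAO charge, at B3LYP-D3(BJ)/def2-SVP. At that point the calculation gives a C7-O6 bond order of 0.42 at the transition state and a C1-O6 bond order of 0.58. On progress, the two forming and breaking bonds have made 44% of their change in bond order on average. As for the course of the path, along the path C1-O6 and C7-O6 change together.

Then the energies, with the convention noted once: unless something else is named, an energy here is an electronic energy at M06-2X/def2-TZVP on geometries from B3LYP-D3(BJ)/def2-SVP in the gas phase, and a barrier is counted from the minimum at the reactant end of the path. The calculation gives a 57.7 kcal/mol barrier in electronic energy above the minimum at the reactant end of the path at M06-2X/def2-TZVP//B3LYP-D3(BJ)/def2-SVP in the gas phase. The step ends with a reaction energy of 17.7 kcal/mol in electronic energy between the minima at the two ends of the path at M06-2X/def2-TZVP//B3LYP-D3(BJ)/def2-SVP in the gas phase. To see how the methods spread: the same saddle point gives a barrier in electronic energy above the minimum at the reactant end of the path in the gas phase of 54.7 kcal/mol at B3LYP-D3(BJ)/def2-SVP, 53.9 kcal/mol at ωB97M-V/def2-TZVP and 57.7 kcal/mol at M06-2X/def2-TZVP.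

Verdicts, item by item. On the barrier: the blind forecast of 52.0 kcal/mol for the barrier in electronic energy above the minimum at the reactant end of the path at M06-2X/def2-TZVP//B3LYP-D3(BJ)/def2-SVP in the gas phase came out 5.7 kcal/mol too low. On the forming bond: the blind forecast of 1.85 Å for C7-O6 at the transition state came out 0.06 Å too short, which counts as a hit. On the breaking bond: the forecast of 1.95 Å for C1-O6 came out 0.29 Å too long. On the position of the saddle point: the blind forecast that the transition state would be late does not hold: the saddle point is central.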